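`COc1cccc[c:3]1[B-:2]1([N:6](C)[Cl:1])OCCO1`

Three bonds have to change. C3-N6 has to form. C3-B2 has to break. N6-Cl1 has to break as well. I write the step down as drawn: `COc1cccc[c:3]1[B-:2]1([N:6](C)[Cl:1])OCCO1>>COc1cccc[c:3]1[N:6](C)[B:2]1OCCO1.[Cl-:1]`. As drawn, from left to right, this step is a shift of carbon from boron to nitrogen with loss of chloride.

I read the left side. It has a five-membered ring of two oxygens, two methylene carbons and one boron. That boron is B2, and it carries the formal negative charge. Four atoms are bonded to B2: the two ring oxygens, C3 and N6. C3 belongs to the benzene ring, next to the carbon with the methoxy group. N6 holds B2, a methyl group and Cl1. Now the right side. N6 holds B2, the methyl group and C3. B2 is neutral and has three bonds, to the two oxygens and to N6. Cl1 stands alone as chloride with the negative charge. Good, that settles the bookkeeping: C3 changes partner, from B2 to N6. I keep these atoms in view from here on.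

Now I walk the path. For the energies, unless the sentence names something else, read every energy as electronic energy at B3LYP-D3(BJ)/ma-def2-SVP (with p functions on hydrogen) in a conductor-like polarizable continuum model of tetrahydrofuran and every barrier as measured from the minimum at the reactant end of the path; the geometries were optimised in that medium too. For the bonds, bond orders are Wiberg bond orders in the IAO basis.

I look at C3-N6, C3-B2 and N6-Cl1: 1% into the stretch of the path in which the bonds change, the electronic energy at B3LYP-D3(BJ)/ma-def2-SVP (with p functions on hydrogen) in a conductor-like polarizable continuum model of tetrahydrofuran stands at 3.3 kcal/mol above the minimum at the reactant end of the path; C3-N6 is 2.48 Å long (bond order 0.05), C3-B2 is 1.66 Å long (0.82), N6-Cl1 is 1.99 Å long (0.81).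

Where does the transition state lie? The transition state lies at 34% of the stretch of the path in which the bonds change. I note the height of that climb. The barrier is a 9.5 kcal/mol barrier in electronic energy above the minimum at the reactant end of the path at B3LYP-D3(BJ)/ma-def2-SVP (with p functions on hydrogen) in a conductor-like polarizable continuum model of tetrahydrofuran. Beside it I put a 19.6 kcal/mol barrier in electronic energy above the minimum at the reactant end of the path at ωB97M-V/def2-TZVP//B3LYP-D3(BJ)/ma-def2-SVP (with p functions on hydrogen) in a conductor-like polarizable continuum model of tetrahydrofuran.

How far have the three bonds come there? Early or late is judged here by the bond orders: on average the three forming and breaking bonds have come 35% of their way at the transition state (early under 40%, late over 60%), which makes it early; the place on the way, in per cent of the stretch, is a second measure. Now I compare the bonds in pairs. Which is further along there, N6-Cl1 or C3-N6? At the transition state, N6-Cl1 is further along than C3-N6. And N6-Cl1 or C3-B2? At the transition state, C3-B2 is less advanced than N6-Cl1.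

Do the bonds change together or one after the other? Along the path C3-N6 lags behind N6-Cl1. Along the path C3-B2 lags behind N6-Cl1. Along the path C3-N6 and C3-B2 change together. At what point of the stretch is each bond halfway? N6-Cl1 is half changed at 30% of the stretch of the path in which the bonds change, C3-N6 is half changed at 54% of that stretch, and C3-B2 is half changed at 57% of that stretch. The path runs in one stage.

Then I read C3-N6, C3-B2 and N6-Cl1 once more: 97% into the stretch of the path in which the bonds change, the electronic energy at B3LYP-D3(BJ)/ma-def2-SVP (with p functions on hydrogen) in a conductor-like polarizable continuum model of tetrahydrofuran stands at 39.2 kcal/mol below the minimum at the reactant end of the path; C3-N6 is 1.49 Å long (bond order 0.97), C3-B2 is 2.08 Å long (0.11), N6-Cl1 is 3.03 Å long (0.01). At 97% of that stretch the path is not yet at its end: the energy there lies 36.5 kcal/mol above the minimum at the product end of the path. The calculation gives a reaction energy that comes to -75.7 kcal/mol in electronic energy between the minima at the two ends of the path at B3LYP-D3(BJ)/ma-def2-SVP (with p functions on hydrogen) in a conductor-like polarizable continuum model of tetrahydrofuran. This step's reaction energy is better taken from ωB97M-V/def2-TZVP, which on the same geometries gives -67.6 kcal/mol.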